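`CCC(=O)/[C:10]([CH:1]=[CH2:3])=[CH:6]/[CH:4]=[CH:5]\[CH3:8]`

The bond to be made, H8-C3, and the bond to be broken, H8-C8, belong to this reaction: `CCC(=O)/[C:10]([CH:1]=[CH2:3])=[CH:6]/[CH:4]=[CH:5]\[CH3:8]>>CCC(=O)[C:10](=[CH:1]/[CH3:3])/[CH:6]=[CH:4]\[CH:5]=[CH2:8]`. As drawn, from left to right, this step is a [1,7]-sigmatropic hydrogen shift. The reactant is one open-chain molecule, a ketone whose carbonyl carbon carries an ethyl group on one side and C10 on the other. C10 is the branching atom: it bears that acyl group, a vinyl group made of C1 and C3, and a double bond to C6. From C6 a single bond leads to C4, C4 is double-bonded to C5, and a single bond joins C5 to C8, a methyl carbon with H8 among its three hydrogens. C3, at the far end of the vinyl group, bears two hydrogens. These atoms, C3, C1, C10, C6, C4, C5 and C8, make an unbranched path of seven carbons with three alternating double bonds. In the product, the former H8 stands on C3, now a methyl carbon, and C8 is a methylene end. C8-C5, C4-C6 and C10-C1 are the new double bonds; C5-C4, C6-C10 and C1-C3 are single bonds. One level throughout, B3LYP-D3(BJ)/def2-SVP, gas phase, geometries and harmonic frequencies included; in this class one molecule passes through the saddle point; each barrier is taken from the reactant at its lowest located minimum. The energy that vibrations keep at absolute zero, the zero-point energy, differs between starting point and saddle point: that difference is added to the electronic barrier. The electronic barrier of this step, 19.1 kcal/mol, becomes 16.9 kcal/mol with zero-point energy: the correction amounts to -2.2 kcal/mol. 369 of this class's steps give a median correction of -2.6 kcal/mol; their middle four fifths span -3.0 kcal/mol to -2.2 kcal/mol; the step told here lies at the upper end of that range. A margin of 0.4 kcal/mol around the electronic barrier less 2.6 kcal/mol took in at least four in five of these steps: keep it for a further step. Checked on this step itself: 16.5 kcal/mol from the rule, 16.9 kcal/mol from the calculation, a distance of 0.4 kcal/mol, inside the margin.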